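A: The problem as it is set. The step is `C[CH:7]([CH2:5]O)[C:9](O)(O)[CH:2]=O>>C[CH:7]=[C:9](O)O.O=[CH:2][CH2:5]O`, in which one molecule gives two. How high is the barrier above the reactant, and what is the reaction energy?

The RGD1 data set gives the saddle point and the energies: electronic energies at B3LYP-D3/TZVP in the gas phase, each side as the set optimised it, each molecule on its own. Ours, on the set's geometries, are the bond orders (Wiberg, IAO basis) and the IAO charges, at B3LYP-D3(BJ)/def2-SVP. The set assigned the saddle point to this reaction with a trained classifier, and it reports no path followed from it at a DFT level.

B: Which bonds change, read from the structures?

A: In the reactant C9 carries two hydroxyl groups and the formyl carbon C2, and C7 carries a methyl group and the hydroxymethyl carbon C5. C9-C2 breaks and C7-C5 breaks, while C5-C2 forms. C9-C7 rises to a double bond. The reacting atoms C2, C9, C7 and C5 make a ring of four atoms at the saddle point.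

B: What would one expect for the height?

A: The forecaster reasoned that exchanging two carbon-carbon single bonds in such a ring has no favourable orbital arrangement and no hydrogen to mediate, so the barrier should be very high. It reasoned that the hydroxyl groups on C9 and C5 and the formyl group's own pi system would take something off that height.

B: And the geometry?

A: The forecaster thought that C9-C2 is weakened by the geminal hydroxyl groups and the neighbouring carbonyl, so it should be the more stretched bond. It expected C7-C5 to be strongly stretched as well, though to a smaller degree.

B: Now the computed height.

A: The calculation finds an 81.8 kcal/mol barrier above the reactant. The blind forecast of 92.0 kcal/mol for the barrier lies 10.2 kcal/mol over the calculated value.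

B: And the two sides against each other?

A: The products come out with a reaction energy of 22.5 kcal/mol. For the back reaction there is a 59.3 kcal/mol reverse barrier above the separate products.

B: How do the three distances in the ring look?

A: The optimised saddle point has C5-C2 at 1.94 Å and C9-C2 at 1.64 Å and C7-C5 at 2.40 Å at the transition state. On the bond to the formyl carbon: the forecast of 2.50 Å for C9-C2 is 0.86 Å longer than the calculated value. For the other breaking bond, the forecast of 2.15 Å for C7-C5 is 0.25 Å shorter than the calculated value.

B: Do the bond orders speak to the same two bonds?

A: The bond order of C7-C5 at the transition state, 0.24, is smaller than that of C9-C2, 0.72.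

In short: a barrier of 81.8 kcal/mol above the reactant at B3LYP-D3/TZVP; a reaction energy of 22.5 kcal/mol at B3LYP-D3/TZVP.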